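`C[C:6]([S:3][CH2:7][CH:8]=[CH2:9])=[CH2:1]`

Take nothing on trust, and start with the drawing. C1-C9 has to form and S3-C7 has to break, and these are the only two bonds that appear or vanish outright. Four others change their order in the drawn structures: C6-S3 rises to a double bond, C7-C8 rises to a double bond, C1-C6 drops to a single bond and C8-C9 drops to a single bond. Can all of that be checked by eye? The methyl member allows it: `C[C:6]([S:3][CH2:7][CH:8]=[CH2:9])=[CH2:1]>>C[C:6](=[S:3])[CH2:1][CH2:9][CH:8]=[CH2:7]`. Walk along the labels on the left side. C1 is double-bonded to C6, C6 carries S3, S3 carries C7, C7 is joined to C8, and C8 is double-bonded to C9. That is an open chain of six atoms with C1 and C9 at its two ends. Joining those ends closes a ring, and in all four members the reacting atoms form a ring of six atoms at the transition state. On the right side, S3 holds only C6, and C7 stands at the end of a double bond.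

What has to be known next is what differs from member to member. On the drawing, one thing does: the group on C6. The four reactants are `[CH2:9]=[CH:8][CH2:7][S:3][C:6](=[CH2:1])C` for methyl, `[CH2:9]=[CH:8][CH2:7][S:3][C:6](=[CH2:1])c1ccccc1` for phenyl, `[CH2:9]=[CH:8][CH2:7][S:3][C:6](=[CH2:1])SC` for methylthio and `[CH2:9]=[CH:8][CH2:7][S:3][C:6](=[CH2:1])OC` for methoxy. C6 stands inside the ring of reacting atoms, between C1, one end of the forming bond, and S3, one end of the breaking bond. The varied group is bonded to neither C1 nor S3; it is bonded to the atom between them. Sorted by the atom that binds to C6, the members make three sets. Methyl and phenyl attach through carbon, methylthio through sulfur and methoxy through oxygen, and that sulfur and that oxygen each carry a methyl of their own. In the methylthio member, C6 bears two sulfur atoms, S3 and the one of the group. Does this sorting mean anything for the energy? Which set has the highest barriers, and how far apart do the sets lie? The drawing cannot answer that.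

What has to be known now is how high the climb is, and that needs a convention: energies are given in electronic energy at ωB97M-V/def2-TZVP//B3LYP-D3(BJ)/def2-SVP in the gas phase, unless something else is named, and a barrier is counted from the reactant at its lowest located minimum. Start with the two groups that attach through carbon: the highest barriers in electronic energy above the reactant at its lowest located minimum at ωB97M-V/def2-TZVP//B3LYP-D3(BJ)/def2-SVP in the gas phase in the series are about the same: 26.1 kcal/mol for the methyl member and 25.8 kcal/mol for the phenyl member. The group that attaches through sulfur is next, and the calculation finds a barrier for the methylthio member of 22.7 kcal/mol in electronic energy above the reactant at its lowest located minimum at ωB97M-V/def2-TZVP//B3LYP-D3(BJ)/def2-SVP in the gas phase. Through oxygen, the methoxy group comes with a barrier for the methoxy member of 23.7 kcal/mol in electronic energy above the reactant at its lowest located minimum at ωB97M-V/def2-TZVP//B3LYP-D3(BJ)/def2-SVP in the gas phase. All four members span a range of 3.4 kcal/mol between the lowest and the highest value of the barrier in electronic energy above the reactant at its lowest located minimum at ωB97M-V/def2-TZVP//B3LYP-D3(BJ)/def2-SVP in the gas phase in the series.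

A barrier height is one number per member, and it says nothing about what the molecule is doing at the top of the climb. What has happened to the bonds at that moment? Answering needs a yardstick: bond orders are Wiberg bond orders in the IAO basis, at B3LYP-D3(BJ)/def2-SVP. As a verdict on the whole, the transition state is central in all four members. A sceptic asks for the two main bonds separately, member by member. Does the new bond keep pace with the breaking one? For the methyl group, C1-C9 has covered 43% of the way to its product bond order at the transition state of the methyl member, and S3-C7 has covered 53% of the way to its product bond order. Turning to the phenyl group, C1-C9 has covered 46% of the way to its product bond order at the transition state of the phenyl member, and S3-C7 has covered 48% of the way to its product bond order. Read side by side, at the transition state of the phenyl member, S3-C7 and C1-C9 are about equally far along. With sulfur on C6, C1-C9 has covered 39% of the way to its product bond order at the transition state of the methylthio member, and S3-C7 has covered 46% of the way to its product bond order. With oxygen on C6, C1-C9 has covered 35% of the way to its product bond order at the transition state of the methoxy member, and S3-C7 has covered 46% of the way to its product bond order.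

Bond orders are one measure of a saddle point, and distances are another, with a separate claim to be looked at. How long is C1-C9 at the transition state? In rising order of the length of C1-C9 at the transition state: the phenyl member, 2.10 Å; the methyl member, 2.14 Å; the methylthio member, 2.19 Å; the methoxy member, 2.25 Å. Does that distance go along with the barrier here? Among the four members, in every pair that sets methyl or phenyl against methylthio or methoxy, the lower barrier in electronic energy above the reactant at its lowest located minimum at ωB97M-V/def2-TZVP//B3LYP-D3(BJ)/def2-SVP in the gas phase goes with the longer C1-C9 distance at the transition state; between methylthio and methoxy it does not. S3-C7 gets the same question. In rising order of the length of S3-C7 at the transition state: the methylthio member, 2.27 Å, and the methoxy member, 2.28 Å, and the phenyl member, 2.29 Å, about the same; the methyl member, 2.34 Å.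

One thing remains to be asked, and it concerns the two sides of the reaction as whole molecules. Every product has S3 double-bonded to C6, with the varied group on that same atom. How does each product stand against its own reactant? In rising order of the reaction energy in electronic energy between the separate, relaxed molecules of the two sides at ωB97M-V/def2-TZVP//B3LYP-D3(BJ)/def2-SVP in the gas phase: the methoxy member, -16.3 kcal/mol; the methylthio member, -12.3 kcal/mol; the methyl member, -4.2 kcal/mol; the phenyl member, -2.5 kcal/mol. Does the reaction energy go along with the barrier here? Among the four members, in every pair that sets methyl or phenyl against methylthio or methoxy, the lower barrier in electronic energy above the reactant at its lowest located minimum at ωB97M-V/def2-TZVP//B3LYP-D3(BJ)/def2-SVP in the gas phase goes with the lower reaction energy between the separate, relaxed molecules of the two sides; between methylthio and methoxy it does not.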